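`C[C:9](C)=[S+:8][O-:1].COC[C:2]#[CH:3]`

Start with the sulfine. C9 carries two methyl groups and is double-bonded to S8, and S8 carries O1; the formal charges sit on S8 (positive) and O1 (negative). In the alkyne, C2 carries a methylene group bonded to a methoxy group, while C3 at the other end of the triple bond carries a hydrogen. The methyl groups and the methoxy group stay as drawn on both sides of the reaction.

The reaction as drawn is `C[C:9](C)=[S+:8][O-:1].COC[C:2]#[CH:3]>>COC[C:2]1=[CH:3][O:1][S:8][C:9]1(C)C`.

The step drawn here, read from left to right, is a 1,3-dipolar cycloaddition of a sulfine (a thiocarbonyl oxide) to an alkyne.

Two bonds form, C9-C2 and O1-C3. Each alkyne carbon gains one new neighbour: C9 on C2, O1 on C3. The chain of C9, S8 and O1 comes to bridge the two alkyne carbons, so a ring of five atoms closes. C9-S8 drops to a single bond, and the triple bond C2-C3 appears as a double bond in the drawn product. As drawn there, C9 holds both methyl groups, S8 and C2; C3 holds its hydrogen and O1; S8 stands between O1 and C9, and no formal charge remains.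

To follow the path, a setting is needed: the setting, unless another is named: electronic energy, B3LYP-D3(BJ)/def2-SVP, the gas phase, with a barrier measured from the complex of the two partners. The bond orders are of Wiberg's kind, in the IAO basis. The atoms to watch are C9 and C2 on one side, O1 and C3 on the other. For these two pairs, the point at 1% of the stretch of the path in which the bonds change has an electronic energy at B3LYP-D3(BJ)/def2-SVP in the gas phase of 13.9 kcal/mol above the complex of the two partners, with 2.71 Å for C9-C2 (bond order 0.05), 2.45 Å for O1-C3 (0.07).

Where along the path does the transition state lie? The transition state comes at 38% of the stretch of the path in which the bonds change. The path runs in one stage.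

How far have the bond changes come at that saddle point? Judged by how far the bond changes have come at the transition state, 31% on average (under 40% early, over 60% late), the transition state is early; the per cent of the stretch says where it lies on the way, which is another measure.

How high does the transition state stand? The climb comes out as a 23.4 kcal/mol barrier at B3LYP-D3(BJ)/def2-SVP in the gas phase, in electronic energy, above the complex of the two partners. Beside it stands a 30.2 kcal/mol barrier at ωB97M-V/def2-TZVP//B3LYP-D3(BJ)/def2-SVP in the gas phase, in electronic energy, above the complex of the two partners.

Then the two new bonds, C9-C2 and O1-C3, once more. The point at 96% of the stretch of the path in which the bonds change has an electronic energy at B3LYP-D3(BJ)/def2-SVP in the gas phase of 29.6 kcal/mol below the complex of the two partners, with 1.67 Å for C9-C2 (bond order 0.92), 1.41 Å for O1-C3 (1.02).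

The point at 96% of that stretch is not the path's end: its energy stands 20.0 kcal/mol above the minimum at the product end of the path. The calculation gives a -49.6 kcal/mol reaction energy at B3LYP-D3(BJ)/def2-SVP in the gas phase, in electronic energy, between the minima at the two ends of the path. A basis as small as def2-SVP describes oxidised sulfur poorly. On the same geometries the more reliable ωB97M-V/def2-TZVP gives this step a reaction energy of -40.9 kcal/mol.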